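Study notes, pyrone step: `O=c1o[cH:5][cH:4][c:3](C(F)(F)F)[cH:1]1.CO[C:6]#[C:7]C>>CO[C:6]1=[C:7](C)[C@@H:5]2OC(=O)[C@H:1]1[C:3](C(F)(F)F)=[CH:4]2`. Reading the drawing first. In `O=c1[cH:1][c:3](C(F)(F)F)[cH:4][cH:5]o1`, C1 sits next to the ring carbonyl carbon, C5 sits next to the ring oxygen, and the trifluoromethyl group stands on C3, which is bonded to C1 and C4. In `C[C:7]#[C:6]OC` the methoxy group stands on C6 and the methyl group on C7.

As drawn, from left to right, this step is a Diels-Alder reaction of a 2-pyrone with an alkyne.

Two bonds form, C1-C6 and C5-C7. As drawn, C3-C4 rises to a double bond, and C1-C3 and C4-C5 drop to a single bond. C6-C7, the triple bond of `CC#COC`, is a double bond in `COC1=C(C)[C@H]2C=C(C(F)(F)F)[C@@H]1C(=O)O2`.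

The forecaster reasoned that the trifluoromethyl group on C3 and the ring carbonyl would leave the ring short of electrons, with C5 as its most electrophilic site. The forecaster reasoned that the methoxy group on C6 would push electron density onto C7, and that C7 would be the nucleophilic end. From that pairing one would expect C5-C7 to change before C1-C6. The path should run in one stage, with the rigid partners letting the second bond close with no barrier of its own. The forecaster reasoned that the ring's lost stabilization and the alkyne would push the barrier up, and that the match of the partners would hold it back. The transition state was thought to lie midway along the path.

Now the calculation. Barriers are counted from the complex of the two partners; unless something else is named they are given in electronic energy, in the gas phase, at B3LYP-D3(BJ)/def2-SVP. Bond orders are Wiberg bond orders in the IAO basis and charges are IAO charges.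

The atoms to watch on the path are C1, C6, C5 and C7. 23% into the stretch of the path in which the bonds change, the electronic energy at B3LYP-D3(BJ)/def2-SVP in the gas phase stands at 24.5 kcal/mol above the complex of the two partners; C1-C6 is 2.39 Å long (bond order 0.15), C5-C7 is 2.44 Å long (0.15).

Where does the transition state lie? The transition state comes at 38% of the stretch of the path in which the bonds change. The blind forecast that the transition state would be central does not hold: judged by how far the bond changes have come at the transition state, 30% on average (under 40% early, over 60% late), the transition state is early; the per cent of the stretch says where it lies on the way, which is another measure.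

In what order do C5-C7 and C1-C6 change? The blind forecast that C5-C7 would change before C1-C6 along the path does not hold: along the path C5-C7 and C1-C6 change together. C5-C7 reaches half of its change at 52% of the stretch of the path in which the bonds change, and C1-C6 reaches half of its change at 52% of that stretch.

How many stages does the path have? The blind forecast that the path would run in one stage holds: the path runs in one stage.

How high is the top of the path? The calculation gives a 28.4 kcal/mol barrier in electronic energy above the complex of the two partners at ωB97M-V/def2-TZVP//B3LYP-D3(BJ)/def2-SVP in the gas phase. The path's own profile has a 26.9 kcal/mol barrier in electronic energy above the complex of the two partners at B3LYP-D3(BJ)/def2-SVP in the gas phase. The blind forecast of 20.0 kcal/mol for the barrier in electronic energy above the complex of the two partners at B3LYP-D3(BJ)/def2-SVP in the gas phase lies 6.9 kcal/mol under the calculated value.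

Then C1-C6 and C5-C7 again. 48% into the stretch of the path in which the bonds change, the electronic energy at B3LYP-D3(BJ)/def2-SVP in the gas phase stands at 25.3 kcal/mol above the complex of the two partners; C1-C6 is 2.13 Å long (bond order 0.42), C5-C7 is 2.17 Å long (0.44). The point at 48% of that stretch is not the path's end: its energy stands 61.3 kcal/mol above the minimum at the product end of the path. The step has a reaction energy of -36.0 kcal/mol in electronic energy between the minima at the two ends of the path at B3LYP-D3(BJ)/def2-SVP in the gas phase.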